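The forecaster thought first of the six-membered ring in the reactant. The step as drawn is `O=[C:4]1[CH2:3][C:2](c2ccccn2)=[C:7](C(F)(F)F)[CH2:9][O:6]1>>O=[C:4]=[O:6].FC(F)(F)[C:7]([C:2](c1ccccn1)=[CH2:3])=[CH2:9]`.

The step drawn here, read from left to right, is a retro-hetero-Diels-Alder loss of carbon dioxide from a 3,6-dihydro-2-pyranone to a diene.

What do the structures themselves say? The ring holds the ester group, with C4 as its carbonyl carbon and O6 as its ring oxygen. C2 bears the pyridine ring, C7 bears the trifluoromethyl group, and these two carbons are joined by the ring double bond. C3-C4 and C9-O6 break. C4 leaves with its two oxygens as carbon dioxide, `O=[C:4]=[O:6]`. The carbons C3, C2, C7 and C9 stay behind as the diene `[CH2:3]=[C:2]([C:7](=[CH2:9])C(F)(F)F)c1ccccn1`. C3-C2 rises to a double bond, C7-C9 rises to a double bond, O6-C4 rises to a double bond, and C2-C7 drops to a single bond.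

What should this cost? The forecaster reasoned that two single bonds would have to stretch in one step. It reasoned that the new double bonds C3-C2 and C7-C9 would be only partly formed at that moment. The forecaster concluded that the barrier should come from this combination.

Which of the two breaking bonds should go further? The forecaster argued that the pyridyl group on C2 should take up the developing double-bond character at C3 and ease the lengthening of C3-C4. It thought the trifluoromethyl group on C7 would make C9 a poor site for positive character. The forecaster concluded that C3-C4 should be the more advanced rupture and that C9-O6 should trail it.

Where on the path should the saddle point stand? The forecaster pictured both bonds stretched part of the way to separation. The forecaster pictured the double bonds of the diene as partly developed too. It reasoned that the transition state should sit midway along the path.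

Now the calculation, beginning with the two breaking bonds. The carbon-carbon bond of the ring starts from a C3-C4 distance of 1.52 Å at the reactant end of the path, and the optimised structure has a C3-C4 distance of 1.75 Å at the transition state. The forecast of 2.30 Å for C3-C4 came out 0.55 Å too long.

The carbon-oxygen bond of the ring starts from a C9-O6 distance of 1.43 Å at the reactant end of the path, and the saddle point has a C9-O6 distance of 2.20 Å at the transition state. The forecast of 2.05 Å for C9-O6 came out 0.15 Å too short, which counts as a hit.

What motion carries the molecule across the saddle point? The calculation locates it with a single imaginary frequency of 492i cm-1. C3-C4 makes up 57% of the stretching of the two breaking bonds in the imaginary mode, and C9-O6 makes up 43% of the stretching of the two breaking bonds in the imaginary mode.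

The charges are IAO charges and the bond orders are of Wiberg's kind, in the IAO basis, at B3LYP-D3(BJ)/def2-SVP. How far has each breaking bond come at the saddle point? The bond order of C3-C4 at the transition state, 0.63, is larger than that of C9-O6, 0.27. C3-C4 has covered 35% of the way to its product bond order at the transition state, and C9-O6 has covered 71% of the way to its product bond order. At the transition state, C3-C4 is less advanced than C9-O6, and along the path C9-O6 changes before C3-C4. The blind forecast that C3-C4 would be the more advanced rupture does not hold.

And the bonds that stay between the same atoms? The computed structure has a C3-C2 bond order of 1.27 at the transition state, a C7-C9 bond order of 1.51 and an O6-C4 bond order of 1.52. The former ring double bond shows a C2-C7 bond order of 1.31. On average the two breaking bonds stand at 53% of their change in bond order. The blind forecast that the transition state would be central holds: the transition state is central. Over the whole path, the path runs in one stage.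

What do the charges of the leaving unit look like? Its ring oxygen shows a charge of -0.32 e on O6 at the reactant end of the path and a charge of -0.43 e on O6 at the transition state. Its carbon shows a charge of 0.52 e on C4 at the reactant end of the path and a charge of 0.54 e on C4 at the transition state.

What remains is the height of the climb. What follows is electronic energy at ωB97X-D/def2-SVP on geometries from B3LYP-D3(BJ)/def2-SVP in the gas phase wherever nothing else is named, with each barrier counted from the minimum at the reactant end of the path. The step as a whole comes with a 1.4 kcal/mol reaction energy in electronic energy between the minima at the two ends of the path at ωB97X-D/def2-SVP//B3LYP-D3(BJ)/def2-SVP in the gas phase. The climb to the saddle point comes out as a 45.2 kcal/mol barrier in electronic energy above the minimum at the reactant end of the path at ωB97X-D/def2-SVP//B3LYP-D3(BJ)/def2-SVP in the gas phase. The blind forecast of 42.0 kcal/mol for the barrier in electronic energy above the minimum at the reactant end of the path at ωB97X-D/def2-SVP//B3LYP-D3(BJ)/def2-SVP in the gas phase came out 3.2 kcal/mol too low. With the geometries unchanged, a better level, ωB97M-V/def2-TZVP, gives this step a reaction energy of -2.9 kcal/mol. In electronic energy the path therefore ends below its start, not above.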